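In `FC(F)[S:2][OH:4]` the bond O4-H4 has to break, and on `C[C:5]#[CH:6]` two new bonds have to form, one from S2 to a carbon and one from H4 to a carbon. The two carbons on offer are C5 and C6, joined by the triple bond. C5 carries the methyl group, and C6 carries a hydrogen of its own. Do you see the fork? S2 can go to either carbon, and H4 then goes to the other one. The methyl group stays on C5, and the difluoromethyl group stays on S2.

Here is one branch, the sulfur at less substituted carbon path: `C[C:5]#[CH:6].FC(F)[S:2][OH:4]>>C/[CH:5]=[CH:6]/[S@@:2](C(F)F)=[O:4]`. C6-S2 forms and C5-H4 forms, in the same step in which O4-H4 breaks. Here is the other branch, the sulfur at more substituted carbon path: `C[C:5]#[CH:6].FC(F)[S:2][OH:4]>>C[C:5](=[CH2:6])[S@:2](C(F)F)=[O:4]`. Here C5-S2 forms and C6-H4 forms, and O4-H4 breaks in the same step. Write the labels onto your own drawing and trace H4 from O4 to its new carbon in each case.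

Notice what the two branches share. They start from the same pair of molecules, O4 stays attached to S2 as the S2-O4 bond goes from single to double, and C5 and C6 are drawn with a triple bond on the left and a double bond on the right. The products differ in where the sulfur group stands: `C/C=C/[S@](=O)C(F)F` has it on the carbon that bore the hydrogen, and `C=C(C)[S@@](=O)C(F)F` has it on the carbon that bears the methyl group, with a terminal methylene beside it.

What do you want to know now? How far has each bond come at each transition state? Where does the charge sit there? How high is each barrier? And what goes with the barrier?

Take the transition states in turn. By bond order is meant the Wiberg bond order in the IAO basis, by charge the IAO charge, at B3LYP-D3(BJ)/def2-SVP. Where on the path does each saddle point stand? The transition state is central in both paths. Next, follow H4, the atom passed from oxygen to carbon in both branches. On that transfer, at the transition state of the sulfur at less substituted carbon path, O4-H4 and C5-H4 are about equally far along, and O4-H4 and C6-H4 are about equally far along at the transition state of the sulfur at more substituted carbon path. Set the two branches side by side, and the two paths are about the same in the mean share of their change in bond order that the three forming and breaking bonds have made, the charge on O4, the charge on H4 and the synchronicity, all at the transition state.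

What differs, then? Look at the two carbons of the old triple bond. The optimised structure on the sulfur at less substituted carbon path has a charge of -0.15 e on C5 at the transition state of the sulfur at less substituted carbon path and a charge of -0.21 e on C6. The one on the sulfur at more substituted carbon path has a charge of 0.03 e on C5 at the transition state of the sulfur at more substituted carbon path and a charge of -0.34 e on C6.

Now you can ask for the energies. Unless something else is named, barriers are counted from the separated molecules and given in electronic energy, in the gas phase, at ωB97M-V/def2-TZVP//B3LYP-D3(BJ)/def2-SVP. In the calculation, going from the sulfur at less substituted carbon path to the sulfur at more substituted carbon path lowers the barrier in electronic energy above the separated molecules at ωB97M-V/def2-TZVP//B3LYP-D3(BJ)/def2-SVP in the gas phase by 2.5 kcal/mol, from 18.8 kcal/mol to 16.3 kcal/mol. On that comparison, the sulfur at more substituted carbon path is favoured over the sulfur at less substituted carbon path, of the paths computed. And with the method behind the geometries? There the calculation finds that the barrier in electronic energy above the separated molecules at B3LYP-D3(BJ)/def2-SVP in the gas phase on the sulfur at more substituted carbon path, 9.1 kcal/mol, is lower than that on the sulfur at less substituted carbon path, 13.0 kcal/mol. What of the two products, seen from the starting molecules? The computed result is that the reaction energy in electronic energy between the separate, relaxed molecules of the two sides at ωB97M-V/def2-TZVP//B3LYP-D3(BJ)/def2-SVP in the gas phase on the sulfur at less substituted carbon path, -26.5 kcal/mol, and that on the sulfur at more substituted carbon path, -26.0 kcal/mol, are about the same.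

One atom remains, the sulfur that takes a new carbon partner in both branches. For S2, the optimised structures show that the charge on S2 at the transition state of the sulfur at more substituted carbon path, 0.55 e, is more negative than that at the transition state of the sulfur at less substituted carbon path, 0.61 e. Does the charge on S2 go along with the barrier in this pair?

In this pair the lower barrier in electronic energy above the separated molecules at ωB97M-V/def2-TZVP//B3LYP-D3(BJ)/def2-SVP in the gas phase goes with the less positive charge on S2 at the transition state.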